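How do I read this step from its structures, and what margin do I keep on the next step of its kind?

Take the drawing, `C[C@@H:2]1[CH:4]=[C:3](c2cccc(C#N)c2)[CH2:9][N:1]=[N:6]1>>C/[CH:2]=[CH:4]\[C:3](c1cccc(C#N)c1)=[CH2:9].[N:1]#[N:6]`, and begin with the groups at the reacting atoms: a methyl group and one hydrogen sit on C2, and a phenyl ring with a cyano group meta to its point of attachment sits on C3, the neighbour of C9.

As drawn, from left to right, this step is a retro-Diels-Alder loss of dinitrogen from a 3,6-dihydropyridazine to a diene.

The reactant, `C[C@@H:2]1[CH:4]=[C:3](c2cccc(C#N)c2)[CH2:9][N:1]=[N:6]1`, has a six-membered ring with two adjacent nitrogens. Its ring bonds run like this: C2 is bonded to N6 and to C4, C4 is double-bonded to C3, C3 is bonded to C9, C9 is bonded to N1, and N1 is double-bonded to N6. C9 carries two hydrogens, C4 carries one, and C2 is the stereocentre of the drawing.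

On the product side stand two molecules. One is the open-chain diene `C/[CH:2]=[CH:4]\[C:3](c1cccc(C#N)c1)=[CH2:9]`, and the other is dinitrogen, `[N:1]#[N:6]`.

Two bonds break, C2-N6 and C9-N1, and both are carbon-nitrogen bonds. No bond joins a pair of atoms that were apart in the reactant; the new bonding lies between neighbours. N1-N6 rises to a triple bond. C2-C4 rises to a double bond, C3-C9 rises to a double bond, and C4-C3 drops to a single bond.

In the diene, C9 is a methylene end. The methyl group and C3 are drawn cis across C2-C4, and that drawn double-bond geometry stands where the stereocentre at C2 stood.

A reaction energy is the difference between the separate, relaxed molecules of the two sides; electronic energies in the gas phase are used throughout; the geometries come from B3LYP-D3(BJ)/def2-SVP and stay the same at both levels.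

From B3LYP-D3(BJ)/def2-SVP to ωB97M-V/def2-TZVP this step's reaction energy goes from -28.7 kcal/mol to -33.6 kcal/mol, a shift of -4.9 kcal/mol.

Within the class, over 345 counted steps, the median shift is -5.0 kcal/mol and eight of ten fall between -6.5 kcal/mol and -3.4 kcal/mol; among those counted, this step lies inside that span.

As to a further step of the class, the class's rule gives that step's reaction energy at ωB97M-V/def2-TZVP as the one at B3LYP-D3(BJ)/def2-SVP less 5.0 kcal/mol, usually to within 1.6 kcal/mol, as far as that span reaches from the median; it is the shift's spread that the margin measures: how near either level comes to the true value is another matter.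

This step by the rule: -28.7 kcal/mol less 5.0 kcal/mol comes to -33.7 kcal/mol; the value computed at ωB97M-V/def2-TZVP is -33.6 kcal/mol; the difference, 0.1 kcal/mol, is inside the margin.

How often such an estimate holds was counted on some computed cases of the class; for further cases it may hold less often.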